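`Cl[C:1]([CH:6]=[C:5]=[O:8])=[O:2].Cl[C:3]#[CH:4]>>Cl[c:1]1[cH:6][c:5](=[O:8])[cH:4][c:3](Cl)[o:2]1`

`c1ccc([C:1]([CH:6]=[C:5]=[O:8])=[O:2])cc1.Cl[C:3]#[CH:4]>>Cl[c:3]1[o:2][c:1](-c2ccccc2)[cH:6][c:5](=[O:8])[cH:4]1`

Taken from left to right as drawn, the one reaction is a [4+2] cycloaddition of an alpha-oxoketene with an alkyne to a 4H-pyran-4-one and so is the other.

Both the chloro member and the phenyl member take the same alkyne on the left-hand side, with chlorine on C3 and hydrogen on C4. Each pairs it with an alpha-oxoketene, in which C1 carries O2 as a carbonyl and is joined through C6 to the ketene carbon C5, which bears O8. On the right-hand side of each stands one molecule. It is a six-membered ring with one oxygen in it and a ketone oxygen outside the ring. Two bonds form, the same in both reactions: O2-C3 and C5-C4. No bond breaks. O2-C1 drops to a single bond. C1-C6 rises to a double bond, and C6-C5 drops to a single bond. C3-C4, triple on the left, is double on the right. The one group that is changed sits on C1 on both sides: chlorine in the chloro member, a phenyl ring in the phenyl member. C1 is itself an atom whose bonds change, through O2-C1 and C1-C6, and it lies next to O2, one end of the new bond O2-C3. C6 stands between C1 and C5, one end of the new bond C5-C4.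

Lower means further towards the negative; at 1.0 kcal/mol or less apart, two reaction energies are too close to call; in the solvent model no structure is relaxed again: reactants and products stand as optimised in the gas phase; the level B3LYP-D3(BJ)/def2-SVP and electronic energy are common to the four reaction energies; both reaction energies are defined alike: the difference between the separate, relaxed molecules of the two sides, with the left-hand side subtracted. In the gas phase, -54.4 kcal/mol is computed as the reaction energy of the chloro member, -67.9 kcal/mol as that of the phenyl member, so that the phenyl member lies 13.5 kcal/mol lower. For the reaction energy in a conductor-like polarizable continuum model of acetonitrile the calculation returns -53.5 kcal/mol for the chloro member and -67.0 kcal/mol for the phenyl member; the phenyl member's reaction energy is the lower of the two, by 13.5 kcal/mol. Run the phenyl member's reaction forwards and the chloro member's backwards, on paper: the energy of that exchange is the phenyl member's reaction energy less the chloro member's. As the medium changes, the chloro member's reaction energy shifts by +0.9 kcal/mol, the phenyl member's by +0.9 kcal/mol: the difference stays at -13.5 kcal/mol, the same to the tenth. In this class, where 333 pairs of 229 reactions are counted, the median sizes are 0.9 kcal/mol for the shift of a reaction energy and 0.4 kcal/mol for the change of a difference; in eight pairs out of ten the change stays at 1.1 kcal/mol or less; 217 pairs can be ranked in the gas phase, and in the conductor-like model of acetonitrile the ranking is unchanged in 196, reversed in 1 and lost, as too close, in 20; this pair is part of that count. For one more pair from the class, the difference in the conductor-like model of acetonitrile can be put equal to the one in the gas phase, a rule that is off by 1.1 kcal/mol or less eight times out of ten; of the 217 ranked pairs the ranking survives in 196; for a single reaction energy the median shift is 0.9 kcal/mol, two times the difference's 0.4 kcal/mol or more; the accuracy of the continuum model is not what these counts test. The rule holds exactly here: the difference is the same to the tenth at both settings; and the phenyl member keeps the lower reaction energy from the gas phase to the conductor-like model of acetonitrile.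

How often such an estimate holds was counted on some computed cases of the class; for further cases it may hold less often.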